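How high is the barrier that stands between these two molecules and the ring they close? The step as drawn is `O=C(C(F)(F)F)/[CH:5]=[S+:1]/[O-:7].C[C:3]#[C:4]Br>>C[C:3]1=[C:4](Br)[C@@H:5](C(=O)C(F)(F)F)[S:1][O:7]1`. As drawn, from left to right, this step is a 1,3-dipolar cycloaddition of a sulfine (a thiocarbonyl oxide) to an alkyne. This sulfine has two forms, and this step starts from the one with the larger group on carbon across from the oxygen; its barrier and reaction energy count from that form alone. For the names, partner A is `O=C(/[CH:5]=[S+:1]/[O-:7])C(F)(F)F`, which bears S1, C5 and O7, and partner B is `C[C:3]#[C:4]Br`, which bears C3 and C4.

What has to happen can be read off the drawing. Two bonds form, C5-C4 and O7-C3. The product is a ring of five atoms. C5-S1 drops to a single bond. The triple bond C4-C3 ends as a double bond. Now the neighbours of the reacting atoms: C5 carries a carbonyl group that bears a trifluoromethyl group, C4 carries the bromine and C3 carries the methyl group. None of this tells us how the bonds come into being. How close must the two partners come at the saddle point, and how much of each new bond exists by then?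

The optimised structure has 2.26 Å for C5-C4 and 2.19 Å for O7-C3 at the transition state. In the product these bonds stand at C5-C4 at 1.51 Å at the product end of the path and O7-C3 at 1.36 Å. A length alone leaves open how much bonding is there. Here the bond orders are of Wiberg's kind, in the IAO basis and the charges are IAO charges, at B3LYP-D3(BJ)/def2-SVP. The bond order of C5-C4 at the transition state, 0.31, and that of O7-C3, 0.27, are about the same. C5-C4 has made 31% of its change in bond order at the transition state, and O7-C3 has made 25% of its change in bond order. And what of the bonds already present in the partners? The same structure has a C5-S1 bond order of 1.30, a C4-C3 bond order of 2.38 and an S1-O7 bond order of 1.19. Where does that place the structure on the road from reactant to product? In the calculation, the saddle point is early, and the path has a single stage.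

Which partner gives electrons as the two meet? Partner B has given up 0.09 e of charge at the transition state, and partner A has taken up 0.09 e of charge at the transition state. Energies are the next thing to pin down. Unless something else is named, an energy here is an electronic energy at ωB97M-V/def2-TZVP on geometries from B3LYP-D3(BJ)/def2-SVP in the gas phase and a barrier is counted from the complex of the two partners. Which pair of frontier orbitals lies closer? The gap from the HOMO of partner B to the LUMO of partner A at B3LYP-D3(BJ)/def2-SVP, 2.9 eV, is smaller than the gap from the HOMO of partner A to the LUMO of partner B at B3LYP-D3(BJ)/def2-SVP, 8.5 eV. What does it cost to bend each partner into shape? The electronic distortion energy of partner B at B3LYP-D3(BJ)/def2-SVP in the gas phase, 13.3 kcal/mol, is larger than that of partner A, 11.9 kcal/mol.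

How high, then, is the barrier? The calculation gives a barrier of 26.6 kcal/mol in electronic energy above the complex of the two partners at ωB97M-V/def2-TZVP//B3LYP-D3(BJ)/def2-SVP in the gas phase. And where does the step finish? Beyond the saddle point comes a reaction energy that comes to -52.5 kcal/mol in electronic energy between the minima at the two ends of the path at ωB97M-V/def2-TZVP//B3LYP-D3(BJ)/def2-SVP in the gas phase.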